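Exam question: in `O=[N+]([O-])c1cccc([C:4]([CH:1]=[C:5]=[O:2])=[O:7])c1.C[C:8]#[CH:3]>>C[c:8]1[c:5](=[O:2])[cH:1][c:4](-c2cccc([N+](=O)[O-])c2)[o:7][cH:3]1`, how do the new bonds O7-C3 and C5-C8 arise, which other bonds change, and what barrier does the step have?

As drawn, from left to right, this step is a [4+2] cycloaddition of an alpha-oxoketene with an alkyne to a 4H-pyran-4-one.

O7-C3 and C5-C8 are the two bonds to be made, and the drawing has no bond that breaks outright. Each of them joins an end of one partner to an end of the other.

The alpha-oxoketene is an open chain of the heavy atoms O7, C4, C1, C5 and O2. O7 is the oxygen of a ketone carbonyl at C4. C4 also carries a benzene ring, and that ring bears a nitro group meta to C4, drawn with a positive nitrogen and a negative oxygen. C4 has its third bond to C1. C1 bears one hydrogen and is doubly bonded to C5, and C5 is doubly bonded to O2. The four atoms O7, C4, C1 and C5 are the four-atom component of the cycloaddition, with O7-C4 and C1-C5 as its double bonds and C4-C1 as the single bond between them.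

The alkyne is propyne, and its triple bond C3-C8 is the two-atom component. C3 bears a hydrogen, and C8 bears a methyl group.

O7-C4 drops to a single bond, C1-C5 drops to a single bond, and C4-C1 rises to a double bond. C3-C8 becomes a double bond.

New in the product is a six-membered ring of five carbons and one oxygen: O7 is the ring oxygen between C3 and C4, and C5, still bearing O2 as a carbonyl oxygen, stands between C1 and C8.

Both barriers count from the separated molecules, at B3LYP-D3(BJ)/def2-SVP in the gas phase, with geometries and harmonic frequencies of that level; in this class two molecules meet at the saddle point.

Zero-point energy is what a molecule's vibrations keep at absolute zero; a barrier takes in its change from starting point to saddle point.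

16.2 kcal/mol in electronic energy, 17.4 kcal/mol with zero-point energy: a correction of +1.2 kcal/mol.

239 reactions counted for the class: a median correction of +1.0 kcal/mol, four in five between +0.7 kcal/mol and +1.3 kcal/mol.

For a further reaction of the class: its electronic barrier plus 1.0 kcal/mol, margin 0.3 kcal/mol: enough in at least four of five counted reactions.

Here: 16.2 kcal/mol plus 1.0 kcal/mol makes 17.2 kcal/mol, against 17.4 kcal/mol computed: 0.2 kcal/mol apart, inside the margin. B3LYP-D3(BJ)/def2-SVP puts this step's electronic barrier too low: on the same geometries ωB97M-V/def2-TZVP gives 24.4 kcal/mol.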